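Here is the case for today. Begin with what the forecaster could see, and what not. It could see the structures, the bonds that change, the level and the medium. It could see no number from the calculation. You get the same view, the reaction as drawn: `C[N:5](C)[CH2:9][NH:7][CH:3](C)C>>C[N:5](C)[CH:3](C)C.[NH:7]=[CH2:9]`.

Take the left side with me. N5 carries two methyl groups and the methylene carbon C9. C9 is also bonded to N7. N7 carries one hydrogen and C3, the central carbon of an isopropyl group. On the right you have two molecules. In `C[CH:3](C)[N:5](C)C` the isopropyl group is bonded to N5. In `[CH2:9]=[NH:7]` you have C9 and N7, joined by a double bond.

Which bonds change? C3-N5 forms. C3-N7 breaks, and C9-N5 breaks. C9-N7 rises to a double bond. At the transition state the reacting atoms form a ring of four atoms: C3, N5, C9 and N7.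

What would you guess from this alone? The forecaster pictured a shift of the alkyl group with C3 bridging the two nitrogens. It reasoned that four-centre alkyl migrations would be orbitally unfavourable. It argued that a saturated secondary carbon would offer no pi system to support a partly bonded state. The forecaster thought that the methyl groups on C3 and N5 might help a little. It concluded that the small ring and the poor overlap at a tetrahedral carbon should count for more, and that they should set the barrier. The forecaster reasoned that a barrier far larger than the reaction energy should leave the transition state central. It expected C3 to stand roughly midway between the two nitrogens, with both partial bonds long and weak. It expected C3-N7 to be slightly longer than C3-N5.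

Now to the calculation. Energies need a convention: barriers are counted from the minimum at the reactant end of the path; unless something else is named they are given in electronic energy, in the gas phase, at ωB97M-V/def2-TZVP//B3LYP-D3(BJ)/def2-SVP. Start with the overall balance of the step, where the calculation gives a reaction energy of 17.0 kcal/mol in electronic energy between the minima at the two ends of the path at ωB97M-V/def2-TZVP//B3LYP-D3(BJ)/def2-SVP in the gas phase. And how high is the climb? The barrier in electronic energy above the minimum at the reactant end of the path in the gas phase, always with the saddle point and the minima on both sides as optimised at B3LYP-D3(BJ)/def2-SVP, comes to 83.1 kcal/mol at B3LYP-D3(BJ)/def2-SVP, 87.7 kcal/mol at M06-2X/def2-TZVP and 86.3 kcal/mol at ωB97M-V/def2-TZVP. The blind forecast of 55.0 kcal/mol for the barrier in electronic energy above the minimum at the reactant end of the path at ωB97M-V/def2-TZVP//B3LYP-D3(BJ)/def2-SVP in the gas phase was 31.3 kcal/mol too low.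

What does the top of that climb look like? The calculation locates a saddle point with a single imaginary frequency of 438i cm-1. Look at the two nitrogens around C3. The optimised structure has a C3-N5 distance of 2.11 Å at the transition state, beside a C3-N5 distance of 1.47 Å at the product end of the path. The blind forecast of 2.05 Å for C3-N5 at the transition state was 0.06 Å too short, which counts as a hit. On the leaving side comes a C3-N7 distance of 1.46 Å at the reactant end of the path, and then a C3-N7 distance of 2.40 Å at the transition state. The forecast of 2.15 Å for C3-N7 was 0.25 Å too short. Across the ring you find a C9-N5 distance of 1.46 Å at the reactant end of the path, and then a C9-N5 distance of 1.52 Å at the transition state.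

Which atoms take part in the motion across the top? Of the stretching of the three forming and breaking bonds in the imaginary mode, C3-N5 makes up 50%. Of the stretching of the three forming and breaking bonds in the imaginary mode, C3-N7 makes up 43%. Of the stretching of the three forming and breaking bonds in the imaginary mode, C9-N5 makes up 7%.

How far has each bond come? For that you need a scale: bond orders are Wiberg bond orders in the IAO basis and charges are IAO charges, at B3LYP-D3(BJ)/def2-SVP. The computed structure has C3-N5 with a bond order of 0.42 at the transition state, C3-N7 with a bond order of 0.34 and C9-N5 with a bond order of 0.86. The remaining bond of the ring appears as C9-N7 with a bond order of 1.19.

Now put those on the way from start to finish. C3-N5 has covered 43% of the way to its product bond order. C3-N7 has covered 66% of the way to its product bond order. C9-N5 has covered 14% of the way to its product bond order. The three forming and breaking bonds have made 41% of their change in bond order on average. For the step as a whole you get a synchronicity of 0.67 at the transition state.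

What about the electrons on the nitrogens? For N7 the calculation has N7 with a charge of -0.42 e at the reactant end of the path, and then N7 with a charge of -0.66 e at the transition state. For N5 you read N5 with a charge of -0.25 e at the reactant end of the path, and then N5 with a charge of -0.12 e at the transition state.

Is there a stop on the way? The path has a single stage. As for the sequence, along the path C3-N7 changes before C9-N5, and along the path C3-N5 changes before C9-N5.

Where on the path does the saddle point stand? The blind forecast that the transition state would be central holds: the transition state is central.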